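`O=Cc1cc[c:1](-[c:8]2[n:6][o:9][c:4](=O)[o:7]2)cn1`

Start with the bonds to be made and broken, C1-N6, C1-C8, N6-O9 and C4-O7, and look for them in the drawing: `O=Cc1cc[c:1](-[c:8]2[n:6][o:9][c:4](=O)[o:7]2)cn1>>O=Cc1cc[c:1]([N:6]=[C:8]=[O:7])cn1.O=[C:4]=[O:9]`. The step drawn here, read from left to right, is a loss of carbon dioxide from a dioxazolone to an isocyanate (the Lossen type).

What do you have on the left? One molecule: a pyridine ring that carries an aldehyde group and a five-membered dioxazolone ring. And on the right? Two molecules: a pyridine that carries the aldehyde group and an isocyanate group, and carbon dioxide.

Which bond is new? C1-N6 forms, joining the pyridine carbon C1 to the nitrogen N6. Which bonds are gone? C1-C8 breaks, the link between that pyridine carbon and the ring carbon C8 of the dioxazolone. N6-O9 breaks as well, and so does C4-O7, the bond between the carbonyl carbon of the dioxazolone and one of its ring oxygens. What do the freed atoms make? C8-O7 rises to a double bond, and N6, C8 and O7 form the isocyanate group on C1. O9-C4 rises to a double bond in carbon dioxide.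

What sits at C1, the one pyridine atom among the reacting atoms? You find it para to the ring carbon with the aldehyde group, and a single ring carbon lies between C1 and the ring nitrogen.

The class is one in which one molecule becomes two; the geometries, the harmonic frequencies and the energies all come from one level, B3LYP-D3(BJ)/def2-SVP in the gas phase; both reaction energies are differences between the separate, relaxed molecules of the two sides, product side less reactant side. The correction of this step is -2.6 kcal/mol: its reaction energy is -43.6 kcal/mol in electronic energy and -46.2 kcal/mol with zero-point energy. The correction is a change in zero-point energy, the energy that every vibration keeps even at absolute zero: two molecules made from one have fewer vibrations together than the one had. Class aside, over 8,144 computed steps in which one molecule becomes two, none larger than 24 non-hydrogen atoms, -3.8 kcal/mol is the median correction, and from -5.0 kcal/mol to -2.4 kcal/mol lie four in five; for a step whose class is not counted, that gives: electronic reaction energy less 3.8 kcal/mol, margin 1.4 kcal/mol. In this class by itself 256 steps are counted: a median correction of -2.6 kcal/mol, with four in five from -2.8 kcal/mol to -2.5 kcal/mol; this step lies inside that range. For a further step of the class: take 2.6 kcal/mol off its electronic reaction energy to obtain the one with zero-point energy; margin 0.2 kcal/mol, that range's farthest reach from its median; the margins told here describe the correction's spread, not the reaction energy's accuracy. On this step the coarser rule gives -47.4 kcal/mol against -46.2 kcal/mol computed: 1.2 kcal/mol apart, inside the coarser rule's margin of 1.4 kcal/mol. The class's rule on this step: -43.6 kcal/mol less 2.6 kcal/mol gives -46.2 kcal/mol, which is the computed value to the tenth; here the class's rule comes nearer.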